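Bond to make, bond to break, in `O[C:9]1([C:8]#[N:2])CC1>>O[C:9]1([N+:2]#[C-:8])CC1`: C9-N2 forms and C9-C8 breaks. What changes in this step is this: a carbon-nitrogen bond forms and a carbon-carbon bond breaks; the class of this step holds steps that start from one molecule, taken from two public data sets and computed anew, that share one pattern of such changes with it. The sorting looks at the changing bonds and at which of them share an atom, at nothing beyond in the molecule; the members hold up to 10 non-hydrogen atoms.

The reactant is a cyclopropane with two substituents on one ring carbon, C9: a hydroxyl group and a cyano group. Put another way, it is the cyanohydrin of cyclopropanone. The ring has three carbons, C9 and two unlabelled methylene carbons. C9 carries no hydrogen; its four bonds are two ring bonds, one to the hydroxyl oxygen and one to C8. C8 is the nitrile carbon, singly bonded to C9 and triply bonded to N2. N2 is the terminal atom, bonded to C8 alone, and neither atom carries a formal charge. C9 is the atom that the two changing bonds share. Both sides of the arrow hold the same atoms, so this is an isomerisation of one molecule, with no second species on either side. The product is the isocyanide: C9 now bears N2 in place of C8, N2 has a formal positive charge and two neighbours, and C8 is the terminal atom, with a formal negative charge and a triple bond to N2.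

Gas phase, electronic energies, barriers from the minimum at the reactant end of the path; the geometries come from B3LYP-D3(BJ)/def2-SVP. From B3LYP/def2-SVP to B3LYP-D3(BJ)/def2-SVP this step's barrier goes from 59.0 kcal/mol to 58.5 kcal/mol: by -0.5 kcal/mol. That move has a median of -0.3 kcal/mol in its class (297 steps computed alike) and runs from -1.0 kcal/mol to +0.4 kcal/mol in eight of ten: this step lies inside that span. The class's median move is small, -0.3 kcal/mol, so it is the allowance that counts; take the barrier at B3LYP/def2-SVP of a next step computed alike and add the median of its class; the barrier at B3LYP-D3(BJ)/def2-SVP should lie within 0.7 kcal/mol of that: in the class itself that held for eight of ten or more of the steps. For this step the sum of 59.0 kcal/mol and the median is 58.7 kcal/mol; the barrier at B3LYP-D3(BJ)/def2-SVP is 58.5 kcal/mol, 0.2 kcal/mol away, within the allowance; without the median the distance is 0.5 kcal/mol. The 297 steps counted include this step.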